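The groups at the reacting atoms can be read straight from the drawing `C[N:7]1[C@H](CO)[CH2:9]1>>C[NH+:7]1[C@H](CO)[CH-:9]1`: N7 carries a methyl group, C9 carries two hydrogens, and the ring carbon bonded to both carries a hydroxymethyl group. A hydrogen-nitrogen bond forms and a carbon-hydrogen bond breaks: this pattern the step shares with the other members of its class, steps that start from one molecule, all from two public data sets, all recomputed alike. Of a structure only the changing bonds, and which of them have an atom in common, decide on membership; 9 non-hydrogen atoms is the largest member's size. The reactant `C[N:7]1[CH2:9][C@H]1CO` is an aziridine: N7, C9 and the carbon bearing the side chain form a three-membered ring, and that carbon is a stereocentre with one hydrogen of its own. N7 has three bonds, all to carbon, and no formal charge. The side chain ends in a hydroxyl group, one carbon away from the ring. H9 is one of the two hydrogens on C9, and the two atoms between which it passes, C9 and N7, are bonded directly to each other. C9-H9 breaks and N7-H9 forms across that ring bond. The product `C[NH+:7]1[CH-:9][C@H]1CO` has the former H9 on N7, which now bears a formal positive charge, while C9 bears one hydrogen and a formal negative charge. Gas phase, electronic energies, barriers from the minimum at the reactant end of the path; the geometries come from B3LYP-D3(BJ)/def2-SVP. This step's barrier is 72.5 kcal/mol at B3LYP/def2-SVP and 72.2 kcal/mol at B3LYP-D3(BJ)/def2-SVP: it moves by -0.3 kcal/mol. The 223 steps of its class computed alike show -0.2 kcal/mol in the median for that change, eight of ten between -0.6 kcal/mol and +0.2 kcal/mol: this step lies inside that span. A small median move, -0.2 kcal/mol: the allowance is what to mind; for a next step computed alike expect the barrier at B3LYP-D3(BJ)/def2-SVP within 0.4 kcal/mol of its barrier at B3LYP/def2-SVP plus the class's median: it held in eight of ten or more of these steps. Left as it stands, this step's 72.5 kcal/mol at B3LYP/def2-SVP lies 0.3 kcal/mol from its barrier at B3LYP-D3(BJ)/def2-SVP; the class's median added gives a sum of 72.3 kcal/mol, 0.1 kcal/mol away: within the allowance. This step is one of the 223 steps counted.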